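`NC(=O)[c:8]1o[n:9][c:2](N)[cH:3]1`

Start with the small ring of atoms in which the bonds change: at the saddle point the reacting atoms C8, C3, C2 and N9 form that ring, and C8 and N9 are also members of a ring of three atoms, completed by the spectator oxygen between them. Look at the starting molecule, `NC(=O)[c:8]1o[n:9][c:2](N)[cH:3]1`. It is a ring of five atoms as drawn, with an oxygen between C8 and N9, a carboxamide group on C8 and an amino group on C2. Are C8 and N9 bonded to each other at the start? They are joined only through the oxygen on one side and through C3 and C2 on the other.

Now look at the product, `NC(=O)[C:8]12O[N:9]1[C:2](N)=[CH:3]2`. What is new? C8-N9 forms, across the old ring, so two small rings now share that bond. C8-C3 drops to a single bond, C2-C3 rises to a double bond, and C2-N9 drops to a single bond. The whole step is `NC(=O)[c:8]1o[n:9][c:2](N)[cH:3]1>>NC(=O)[C:8]12O[N:9]1[C:2](N)=[CH:3]2`. You see that one bond forms, none breaks, and three bonds of the ring change their order.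

That leaves the questions you cannot read off a drawing. How high is the barrier of this ring closure? And how much does the answer move when you keep the structures and change the level? Before any energy you need the convention: the level is B3LYP-D3(BJ)/def2-SVP in the gas phase and the energies are given in electronic energy, unless something else is named; a barrier is counted from the minimum at the reactant end of the path.

Take the barriers one level after another. On the geometry's own ground the step has a barrier of 91.4 kcal/mol in electronic energy above the minimum at the reactant end of the path at B3LYP-D3(BJ)/def2-SVP in the gas phase. What if you switch the dispersion term off? Then the calculation gives a barrier of 91.2 kcal/mol in electronic energy above the minimum at the reactant end of the path at B3LYP/def2-SVP//B3LYP-D3(BJ)/def2-SVP in the gas phase. Next in the row comes a barrier of 90.3 kcal/mol in electronic energy above the minimum at the reactant end of the path at M06-2X/def2-TZVP//B3LYP-D3(BJ)/def2-SVP in the gas phase. The fourth entry is a barrier of 88.9 kcal/mol in electronic energy above the minimum at the reactant end of the path at ωB97M-V/def2-TZVP//B3LYP-D3(BJ)/def2-SVP in the gas phase.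

The reaction energies get a paragraph of their own. For the geometry's own level you find a 70.6 kcal/mol reaction energy in electronic energy between the minima at the two ends of the path at B3LYP-D3(BJ)/def2-SVP in the gas phase. Beside it stands a 70.3 kcal/mol reaction energy in electronic energy between the minima at the two ends of the path at B3LYP/def2-SVP//B3LYP-D3(BJ)/def2-SVP in the gas phase. Then you have a 65.8 kcal/mol reaction energy in electronic energy between the minima at the two ends of the path at M06-2X/def2-TZVP//B3LYP-D3(BJ)/def2-SVP in the gas phase. The row closes with a 65.9 kcal/mol reaction energy in electronic energy between the minima at the two ends of the path at ωB97M-V/def2-TZVP//B3LYP-D3(BJ)/def2-SVP in the gas phase.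

Now the shifts of the barrier, in the same order. What does the dispersion term do? At B3LYP-D3(BJ)/def2-SVP, in electronic energy, the D3(BJ) dispersion term moves the barrier, counted from the minimum at the reactant end of the path, by 0.2 kcal/mol, which counts as about the same. For the next level, in electronic energy in the gas phase, the change from B3LYP-D3(BJ)/def2-SVP to M06-2X/def2-TZVP//B3LYP-D3(BJ)/def2-SVP lowers the barrier, counted from the minimum at the reactant end of the path, by 1.1 kcal/mol. And for the remaining one, in electronic energy in the gas phase, the change from B3LYP-D3(BJ)/def2-SVP to ωB97M-V/def2-TZVP//B3LYP-D3(BJ)/def2-SVP lowers the barrier, counted from the minimum at the reactant end of the path, by 2.5 kcal/mol.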